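Start with the bonds that have to be made and broken, and name them by their atom labels as you read the step: `CC(C)(C)[C:6]1=[C:9](C)[CH2:7]O[CH2:5]1>>CC(C)(C)[c:6]1[c:9](C)[cH:7]o[cH:5]1.[H][H]`. The step drawn here, read from left to right, is a loss of dihydrogen from a five-membered ring (a 1,4-elimination across the ring). So which bonds are they? H5-H7 forms, H5-C5 breaks and C7-H7 breaks: one new bond between two hydrogens, two bonds to carbon lost. Where do those two hydrogens sit in the drawing? Look at the reactant, `C[C:9]1=[C:6](C(C)(C)C)[CH2:5]O[CH2:7]1`. Its ring has five members: C5, C6, C9, C7 and one oxygen. The oxygen stands between C5 and C7, and each of these two carbons is a methylene carbon, bonded to the oxygen on one side and to a ring carbon on the other. C5 carries H5 and one further hydrogen, with C6 as its carbon neighbour. C7 carries H7 and one further hydrogen, with C9 as its carbon neighbour. And what stands on the remaining two ring atoms? C6 and C9 share the one double bond of the ring; C6 bears a tert-butyl group and C9 bears a methyl group. Neither of these two substituents carries a bond on your list. What is new on the right-hand side? C5-C6 rises to a double bond, C9-C7 rises to a double bond and C6-C9 drops to a single bond, which gives the furan `C[c:9]1[cH:7]o[cH:5][c:6]1C(C)(C)C`, a ring with two double bonds. C5 and C7 each bear one hydrogen now, C6 has its tert-butyl group, C9 has its methyl group, and H5 and H7 stand in the second product, `[H][H]`. B3LYP-D3(BJ)/def2-SVP, gas phase, for energies, geometries and harmonic frequencies alike; in this class one molecule passes through the saddle point, and both barriers count from the reactant at its lowest located minimum. Zero-point energy is what a molecule's vibrations keep at absolute zero; a barrier takes in its change from starting point to saddle point. A correction of -4.5 kcal/mol leads from 50.3 kcal/mol in electronic energy to 45.8 kcal/mol with zero-point energy. Four in five of 159 counted reactions of the class show a correction from -5.1 kcal/mol to -4.5 kcal/mol, median -4.6 kcal/mol. What to try on a further reaction of the class: take off 4.6 kcal/mol, allow a margin of 0.5 kcal/mol; at least four cases in five stayed inside that. For this reaction the median correction gives 45.7 kcal/mol, the computed barrier 45.8 kcal/mol: a gap of 0.1 kcal/mol, inside the margin.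

How often such an estimate holds was counted on some computed cases of the class; for further cases it may hold less often.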